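In `C/[CH:3]=[CH:4]/[CH:6]=[CH2:1].COC[C:5](C)=[S:9]>>COC[C@@:5]1(C)[C@@H:3](C)[CH:4]=[CH:6][CH2:1][S:9]1` the bonds C3-C5 and C1-S9 form, C5-S9 drops to a single bond, C3-C4 and C6-C1 each drop to a single bond, and C4-C6 rises to a double bond. The opposite orientation, `C/[CH:3]=[CH:4]/[CH:6]=[CH2:1].COC[C:5](C)=[S:9]>>COC[C@@:5]1(C)[CH2:1][CH:6]=[CH:4][C@@H:3](C)[S:9]1`, pairs the atoms the other way: C1-C5 and C3-S9 form, C5-S9 again drops to a single bond, C1-C6 and C4-C3 each drop to a single bond, and C6-C4 rises to a double bond. Both drawings start from the same two molecules. The diene `[CH2:1]=[CH:6]/[CH:4]=[CH:3]/C` ends in a methylene group at C1 and carries a methyl group on C3, and the dienophile `COC[C:5](C)=[S:9]` holds a methyl group and a methoxymethyl group on C5, the carbon of its double bond to S9.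

One branch point is the atom that S9 meets: C1 in the paths named sulfur at less-substituted end, C3 in those named sulfur at more-substituted end. The other is the name endo or exo, with methoxymethyl as the reference group. Four paths result, each with its own product: the endo sulfur at less-substituted end path leads to `COC[C@:5]1(C)[S:9][CH2:1][CH:6]=[CH:4][C@@H:3]1C`, the endo sulfur at more-substituted end path to `COC[C@@:5]1(C)[CH2:1][CH:6]=[CH:4][C@@H:3](C)[S:9]1`, the exo sulfur at more-substituted end path to `COC[C@:5]1(C)[CH2:1][CH:6]=[CH:4][C@@H:3](C)[S:9]1`, and the exo sulfur at less-substituted end path to `COC[C@:5]1(C)[S:9][CH2:1][CH:6]=[CH:4][C@H:3]1C`. Each product is a six-membered ring holding S9 and a carbon-carbon double bond. How far have the two forming bonds come at each transition state? How high is each barrier? What differs between the four transition states?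

Throughout, by bond order is meant the Wiberg bond order in the IAO basis, at B3LYP-D3(BJ)/def2-SVP. Take the endo variant with S9 bound for C1: C3-C5 has covered 34% of the way to its product bond order at the transition state of the endo sulfur at less-substituted end path, and C1-S9 has covered 39% of the way to its product bond order. For this pair of bonds, at the transition state of the endo sulfur at less-substituted end path, C1-S9 and C3-C5 are about equally far along. The two forming bonds have made 36% of their change in bond order on average at the transition state of the endo sulfur at less-substituted end path.

The endo variant with S9 bound for C3 brings the other pair of bonds, C1-C5 and C3-S9. There, C1-C5 has covered 34% of the way to its product bond order at the transition state of the endo sulfur at more-substituted end path, and C3-S9 has covered 28% of the way to its product bond order. The two forming bonds have made 31% of their change in bond order on average. In the exo variant of this orientation, the bonds to follow are again C1-C5 and C3-S9. There, C1-C5 has covered 34% of the way to its product bond order at the transition state of the exo sulfur at more-substituted end path, and C3-S9 has covered 28% of the way to its product bond order. The two forming bonds have made 31% of their change in bond order on average. The exo variant with S9 bound for C1 returns to C3-C5 and C1-S9. In that case, C3-C5 has covered 31% of the way to its product bond order at the transition state of the exo sulfur at less-substituted end path, and C1-S9 has covered 43% of the way to its product bond order. The two forming bonds have made 37% of their change in bond order on average.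

The heights come next, and the level is ωB97M-V/def2-TZVP//B3LYP-D3(BJ)/def2-SVP in the gas phase, the energies are given in electronic energy and a barrier is counted from the separated molecules, unless something else is named. The four paths line up, in rising order of the barrier in electronic energy above the separated molecules at ωB97M-V/def2-TZVP//B3LYP-D3(BJ)/def2-SVP in the gas phase: the endo sulfur at more-substituted end path, 10.4 kcal/mol; the exo sulfur at more-substituted end path, 12.3 kcal/mol; the endo sulfur at less-substituted end path, 13.6 kcal/mol, and the exo sulfur at less-substituted end path, 14.2 kcal/mol, about the same. The series spans a range of 3.8 kcal/mol between the lowest and the highest value of the barrier in electronic energy above the separated molecules at ωB97M-V/def2-TZVP//B3LYP-D3(BJ)/def2-SVP in the gas phase in the series. For the pair with S9 meeting C3, the endo sulfur at more-substituted end path is favoured over the exo sulfur at more-substituted end path, of the paths computed, and the barrier in electronic energy above the separated molecules at ωB97M-V/def2-TZVP//B3LYP-D3(BJ)/def2-SVP in the gas phase of the exo sulfur at more-substituted end path lies 1.9 kcal/mol above that of the endo sulfur at more-substituted end path. Beside the two paths with S9 meeting C1, the barrier in electronic energy above the separated molecules at ωB97M-V/def2-TZVP//B3LYP-D3(BJ)/def2-SVP in the gas phase of the endo sulfur at less-substituted end path lies 3.2 kcal/mol above that of the endo sulfur at more-substituted end path, and the barrier in electronic energy above the separated molecules at ωB97M-V/def2-TZVP//B3LYP-D3(BJ)/def2-SVP in the gas phase of the exo sulfur at less-substituted end path lies 3.8 kcal/mol above that of the endo sulfur at more-substituted end path.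

What, then, sets the transition states apart? Where do the four saddle points stand on their paths? The transition state is early in all four paths. How evenly do the two forming bonds share the change at each one? Synchronicity gives the measure, in rising order of the synchronicity at the transition state: the exo sulfur at less-substituted end path, 0.84; the endo sulfur at more-substituted end path, 0.90, and the exo sulfur at more-substituted end path, 0.90, and the endo sulfur at less-substituted end path, 0.93, about the same.

Each path then ends in its closed ring, and the products carry energies of their own. On the product side, the calculation assigns a reaction energy on the endo sulfur at less-substituted end path of -39.6 kcal/mol in electronic energy between the separate, relaxed molecules of the two sides at ωB97M-V/def2-TZVP//B3LYP-D3(BJ)/def2-SVP in the gas phase. The other endo product comes with a reaction energy on the endo sulfur at more-substituted end path of -40.1 kcal/mol in electronic energy between the separate, relaxed molecules of the two sides at ωB97M-V/def2-TZVP//B3LYP-D3(BJ)/def2-SVP in the gas phase. One exo product comes with a reaction energy on the exo sulfur at more-substituted end path of -41.0 kcal/mol in electronic energy between the separate, relaxed molecules of the two sides at ωB97M-V/def2-TZVP//B3LYP-D3(BJ)/def2-SVP in the gas phase. The remaining exo product has a reaction energy on the exo sulfur at less-substituted end path of -39.6 kcal/mol in electronic energy between the separate, relaxed molecules of the two sides at ωB97M-V/def2-TZVP//B3LYP-D3(BJ)/def2-SVP in the gas phase.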